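Groups around the reacting atoms, in the step as drawn: `C1([C@H]2C[C@H:1]2[C@]2(N(C(CO2)=O)Cc2ccc([N+]([O-])=O)cc2)C=C1)=O.C1([N:4]([O:7])C(c2ccccc12)=O)=O>>O=C1C=C[C@@]2(N(C(=O)CO2)Cc2ccc([N+]([O-])=O)cc2)[C:1]2[C@@H]1C2.[N:4]1(C(c2ccccc2C1=O)=O)[OH:7]`. The substrate has a cyclopropane fused to a six-membered ring that holds a ketone and a carbon-carbon double bond. C1 carries H1 and is one of the two fusion carbons. The other fusion carbon is bonded to the ketone carbon. The next neighbour of C1 is a spiro carbon, which bears the oxygen and the nitrogen of a five-membered ring. That nitrogen carries a nitrobenzyl group. On the other partner, O7 sits on N4, and N4 is flanked by the two carbonyl groups of the phthalimide. H1-O7 forms and C1-H1 breaks.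

This is a hydrogen atom transfer to the phthalimide N-oxyl radical.

The forecaster was given the drawings, the bonds that change, the method and what was asked, and no number. From the structures one would expect C1-H1 to be unusually strong, since the small ring should give its exocyclic bonds high s character. The forecaster reasoned that the radical at C1 would be a poorly stabilised, bent sigma radical. It reasoned that this radical could not delocalise into the enone. The forecaster judged the new oxygen-hydrogen bond comparatively weak, so the step should be clearly endothermic. The forecaster expected a high barrier and a late transition state. H1 should lie past the midpoint, with C1-H1 clearly stretched and H1-O7 short.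

For scale, the reactant shows a C1-H1 length of 1.08 Å at the start of the path, and the product shows an H1-O7 length of 0.97 Å in the path's last minimum. The saddle point shows lengths of 1.11 Å for H1-O7 and 1.40 Å for C1-H1. On the forming bond: the guess of 1.16 Å for H1-O7 came out 0.05 Å too long. The forecast of 1.36 Å for C1-H1 turned out 0.04 Å too short. The oxyl partner gives an N4-O7 length of 1.25 Å at the path's start, N4-O7 at 1.34 Å at the saddle point and N4-O7 at 1.36 Å at the path's end.

For the energy, gas-phase free energy (298 K, 1 atm, Grimme's treatment of low modes) is meant, counted from the complex of the two partners. Geometries and energies were computed with a neural network potential named OrbMol v2. The potential was fitted to ωB97M-V/def2-TZVPD. Each electronic energy carries a correction from a small network taught on like steps at the potential's target DFT level. The calculation puts the step at a 26.6 kcal/mol barrier. The blind guess of 23.0 kcal/mol for the barrier came out 3.6 kcal/mol too low. For the overall balance of the step, the computed figure is a 25.0 kcal/mol reaction energy, from start to end of the path, where the products remain together as one complex. Just one starting conformer and arrangement of the partners was followed. Thermal terms stem from the potential without the correction.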